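Look first at the groups on the reacting atoms in `C[C:10](=[O:8])[C:3](C1CCC1)=[C:7]=[O:1].C[C:9]#[CH:4]>>C[c:10]1[o:8][cH:4][c:9](C)[c:7](=[O:1])[c:3]1C1CCC1`. C10 carries a methyl group and is double-bonded to O8. C3 stands between C10 and C7 and bears the cyclobutyl group. C7 is the central carbon of the ketene, double-bonded to O1. In the alkyne, C9 bears a methyl group and C4 bears a hydrogen.

Which bonds change? O8-C4 and C7-C9 are the new bonds. O8-C10 drops to a single bond, C10-C3 rises to a double bond, C3-C7 drops to a single bond, and C4-C9 drops to a double bond.

As drawn, from left to right, this step is a [4+2] cycloaddition of an alpha-oxoketene with an alkyne to a 4H-pyran-4-one.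

How high should the climb be? The forecaster reasoned that an alkyne would be a poor partner. It reasoned that the methyl group on C9 would offer only modest electron donation. The forecaster thought the alpha-oxoketene an excellent partner with a low-lying empty orbital on C7. The approach was thought to be feasible but not facile. The cyclobutyl group on C3 was expected to add some further cost.

And how far down should the step lead? The forecaster reasoned that one pi bond of the ketene and one of the alkyne would be exchanged for two sigma bonds and a conjugated ring ketone. It expected the loss of both to be rewarding, and it concluded that the step would be strongly exothermic.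

How high is the saddle point? For the numbers, what follows is electronic energy at ωB97M-V/def2-TZVP on geometries from B3LYP-D3(BJ)/def2-SVP in the gas phase wherever nothing else is named, with each barrier counted from the separated molecules. The calculation puts the step at a 26.4 kcal/mol barrier in electronic energy above the separated molecules at ωB97M-V/def2-TZVP//B3LYP-D3(BJ)/def2-SVP in the gas phase. The blind forecast of 28.0 kcal/mol for the barrier in electronic energy above the separated molecules at ωB97M-V/def2-TZVP//B3LYP-D3(BJ)/def2-SVP in the gas phase lies 1.6 kcal/mol over the calculated value and counts as a hit.

What do the other kinds of energy make of the same saddle point? Next comes a 27.6 kcal/mol barrier in electronic energy with zero-point energy above the separated molecules at ωB97M-V/def2-TZVP//B3LYP-D3(BJ)/def2-SVP in the gas phase. The enthalpy of activation is the heat content of the saddle point minus that of the separated molecules, with zero-point and thermal energy added to the electronic energy. For this quantity the step shows a 26.9 kcal/mol barrier in enthalpy above the separated molecules at ωB97M-V/def2-TZVP//B3LYP-D3(BJ)/def2-SVP in the gas phase. Going from electronic energy to enthalpy at B3LYP-D3(BJ)/def2-SVP in the gas phase moves the barrier, counted from the separated molecules, by 0.5 kcal/mol, which counts as about the same.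

Free energy comes in four versions here. The harmonic treatment brings a 39.3 kcal/mol barrier in free energy (harmonic, 1 atm) above the separated molecules at ωB97M-V/def2-TZVP//B3LYP-D3(BJ)/def2-SVP in the gas phase. Going from electronic energy to free energy (harmonic, 1 atm) at B3LYP-D3(BJ)/def2-SVP in the gas phase raises the barrier, counted from the separated molecules, by 12.9 kcal/mol. Treating the low modes differently brings a 39.7 kcal/mol barrier in free energy (low modes after Grimme, 1 atm) above the separated molecules at ωB97M-V/def2-TZVP//B3LYP-D3(BJ)/def2-SVP in the gas phase. The other standard state brings a 37.4 kcal/mol barrier in free energy (harmonic, 1 M) above the separated molecules at ωB97M-V/def2-TZVP//B3LYP-D3(BJ)/def2-SVP in the gas phase. Its low-mode counterpart is a 37.8 kcal/mol barrier in free energy (low modes after Grimme, 1 M) above the separated molecules at ωB97M-V/def2-TZVP//B3LYP-D3(BJ)/def2-SVP in the gas phase.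

Where does the step lead? The path ends with a -59.4 kcal/mol reaction energy in electronic energy between the minima at the two ends of the path at B3LYP-D3(BJ)/def2-SVP in the gas phase. The same path also shows a -53.3 kcal/mol reaction energy in electronic energy between the minima at the two ends of the path at ωB97M-V/def2-TZVP//B3LYP-D3(BJ)/def2-SVP in the gas phase. The separated molecules yield a -56.5 kcal/mol reaction energy in electronic energy between the separate, relaxed molecules of the two sides at ωB97M-V/def2-TZVP//B3LYP-D3(BJ)/def2-SVP in the gas phase. For the energy of the whole step, the blind forecast of -58.0 kcal/mol for the reaction energy in electronic energy between the separate, relaxed molecules of the two sides at ωB97M-V/def2-TZVP//B3LYP-D3(BJ)/def2-SVP in the gas phase lies 1.5 kcal/mol under the calculated value and counts as a hit.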